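We begin with the rings of `C12(C=CC(=O)C=C1)C[CH2:6][N:5]([CH2:2]c1c2ccc(OCc2ccccc2)c1)[C:1](=[O:3])[C:4](F)(F)F`, compound P: a cyclohexadienone ring and an azepane ring share one spiro carbon, and the azepane ring is fused along one edge to a benzene ring that carries a benzyloxy group. N5 is the azepane nitrogen, and it bears a trifluoroacetyl group, whose carbonyl carbon is C1 and whose trifluoromethyl carbon is C4. On the board beside it we draw `c1([c:12]([C:10]([N:7]2[CH2:11][C@H](C[CH2:9]2)S(=O)(c2ccccc2)=O)=[O:8])ccc(O)c1)O`, compound Q: one pyrrolidine ring with N7 as its nitrogen and a phenylsulfonyl group on the ring carbon bonded to C11. N7 bears a benzoyl group, with C10 as the carbonyl carbon, C12 as the aromatic carbon, and hydroxy groups ortho and para to C12.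

In each the step is a turn about the bond from carbon to nitrogen of a tertiary amide. Here is what is alike at the moving part: each amide nitrogen is a ring member, each carbonyl carbon stays outside its ring, and each nitrogen has two methylene carbons as ring neighbours, C2 and C6 on N5, C9 and C11 on N7. The source of energies and geometries is a neural network potential named OrbMol v2. Here is what differs there: C1 carries a carbon with three fluorines, while C10 carries an aromatic ring carbon with a hydroxy group beside it. C2 is bonded to the benzene ring, and C11 to the sulfonyl-bearing carbon.

Counting starts at the starting minimum, with gas-phase electronic energy. We write a 20.0 kcal/mol barrier for compound P at the top of the left column. A single starting conformer stands behind each barrier. The step of compound P ends 2.1 kcal/mol above its start; we note a return barrier of compound P of 17.9 kcal/mol beneath it. The side of O3 of compound P is held by C6 in the form it leaves and by C2 in the form it reaches. The torsion O3-C1-N5-C6 of compound P reads 68° at the saddle, against about 0° in the form it leaves and about 170° in the form it reaches. In the form it leaves C1-N5 of compound P is 1.35 Å, at the transition state 1.42 Å, in the form it reaches 1.35 Å. The angle sum at N5 of compound P goes from 360° in the form it leaves to about 335° at the saddle point and to 358° in the form it reaches. At the transition state both groups on N5 of compound P lean toward O3, one on each face of the carbonyl plane. The potential aims to copy ωB97M-V in def2-TZVPD.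

In the right column we write a saddle point 14.3 kcal/mol above the start for compound Q. The end of compound Q lies at 0.8 kcal/mol against the start, which counts as level. The side of O8 of compound Q is held by C9 in the form it leaves and by C11 in the form it reaches. At the saddle point the torsion angle O8-C10-N7-C9 of compound Q comes to 58°; it is about 0° in the form it leaves and about 165° in the form it reaches. C10-N7 of compound Q moves from 1.36 Å through 1.43 Å at the saddle point to 1.36 Å. In the form it leaves the sum of the three bond angles at N7 of compound Q is 357°, at the saddle point about 330°, in the form it reaches 358°. A turn about C10-C12 of compound Q comes with the motion. C10-C12 of compound Q is 1.48 Å in the form it leaves, 1.45 Å at the transition state and 1.48 Å in the form it reaches. A single transition state was computed for each molecule, and others may exist. At the transition state C9 and C11 of compound Q straddle the carbonyl plane and lean toward O8. Which of the two carbonyls turns over the lower barrier? Compound Q passes over a barrier 5.7 kcal/mol lower than that of compound P. Out on the periphery, the spiro dienone and the benzyloxy group sit on one drawing, and the sulfonyl group and the hydroxy groups on the other. The molecules differ in more than the groups beside the axis.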